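`COC(=O)[C:8](C#N)=[N+:1]=[N-:5].N#C[C:9]#[C:4]C#N`

Read the groups off the drawing: the diazo carbon C8 carries a cyano group and a methyl ester, and each alkyne carbon, C9 and C4, carries one cyano group: `COC(=O)[C:8](C#N)=[N+:1]=[N-:5].N#C[C:9]#[C:4]C#N>>COC(=O)[C@:8]1(C#N)[N:1]=[N:5][C:4](C#N)=[C:9]1C#N`. As drawn, from left to right, this step is a 1,3-dipolar cycloaddition of a diazo compound to an alkyne.

The diazo compound, `COC(=O)[C:8](C#N)=[N+:1]=[N-:5]`, has a chain of three atoms, C8, N1 and N5, with C8 at one end. N1 bears the formal plus charge and N5, the terminal nitrogen, the formal minus charge. C8 holds no hydrogen: its two other bonds go to the carbonyl carbon of the ester and to the carbon of the cyano group. The alkyne, `N#C[C:9]#[C:4]C#N`, has no hydrogen at all: it is four carbons in a row with a nitrogen at each end, and C9-C4 is the triple bond in the middle. It is the same at both ends, so the drawing allows one ring constitution only.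

Two bonds form: C8-C9 joins the diazo carbon to one alkyne carbon, and N5-C4 joins the terminal nitrogen to the other. C8-N1, drawn double in the diazo compound, drops to a single bond. C9-C4 drops to a double bond. N1-N5 is drawn as a double bond on both sides of the arrow. No bond breaks as drawn, and the formal charges on N1 and N5 are gone in `COC(=O)[C@]1(C#N)N=NC(C#N)=C1C#N`.

That product has a new ring of five atoms: C8, N1, N5, C4 and C9. C8 now bears four different groups, the ester, the cyano group, N1 and C9, and is drawn with one fixed configuration, while C4 and C9 each carry their cyano group on the ring double bond.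

The geometries come from B3LYP-D3(BJ)/def2-SVP; the barriers, electronic energies in the gas phase, count from the separated molecules. 26.0 kcal/mol at B3LYP/def2-SVP, 17.3 kcal/mol at B3LYP-D3(BJ)/def2-SVP: this step's barrier moves by -8.7 kcal/mol between the two. That move has a median of -7.9 kcal/mol in its class (226 steps computed alike) and runs from -9.7 kcal/mol to -6.2 kcal/mol in eight of ten: this step lies inside that span. For a next step of this class computed alike: add the class's median to the barrier at B3LYP/def2-SVP and allow for 1.8 kcal/mol: so near the sum came to the barrier at B3LYP-D3(BJ)/def2-SVP in eight of ten or more of these steps. For this step too the sum came within the allowance: 18.1 kcal/mol, 0.8 kcal/mol from its barrier at B3LYP-D3(BJ)/def2-SVP.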